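Let us put the step on the board and look at it for a while: `[CH2:2]=[O+:6][O-:4].Fc1cccc([CH:5]=[CH2:7])c1>>Fc1cccc([C@@H:5]2[CH2:2][O:6][O:4][CH2:7]2)c1`. The forecaster thought of a very reactive dipole meeting a vinyl group, and it expected a small gap between their frontier orbitals. The step drawn here, read from left to right, is a 1,3-dipolar cycloaddition of a carbonyl oxide to an alkene. Partner A is `[CH2:2]=[O+:6][O-:4]`, which bears C2, O4 and O6, and partner B is `[CH2:7]=[CH:5]c1cccc(F)c1`, which bears C5 and C7. We read the drawing slowly. C2 carries two hydrogens and is double-bonded to O6, which bears the positive charge and holds O4 with its negative charge. The vinyl group of partner B runs from C5 to C7, and the fluorinated aryl ring stands on C5. Two bonds form, C2-C5 and O4-C7. The product is drawn with a five-membered ring that contains an oxygen-oxygen bond.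

The forecaster reasoned that the aryl ring on C5 should extend the conjugation of the alkene and lower its empty orbital. The forecaster concluded that the climb from the complex of the two partners should be low. The forecaster argued that the filled orbital of partner A should be largest on O4. It reasoned that the empty orbital of partner B should be largest on C7, so O4-C7 should be the more developed bond. The forecaster judged that C5 should resist bonding with its aryl substituent, and it expected C2-C5 to stay long while O4-C7 should come in closer. The forecaster concluded that a low barrier and two long forming bonds should place the transition state early on the path, closer to the complex than to the product.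

Now we turn to the calculation and take the geometry before any energy. The saddle point carries a single imaginary frequency of 198i cm-1. We look at that mode on the board: C2-C5 makes up 54% of the stretching of the two forming bonds in the imaginary mode, and O4-C7 makes up 46% of the stretching of the two forming bonds in the imaginary mode. Let us take the carbon-carbon contact next. The optimised structure has C2-C5 measuring 2.51 Å at the transition state, and the forecast of 2.50 Å for C2-C5 came out 0.01 Å too short, which counts as a hit. For the oxygen-carbon contact, we find O4-C7 measuring 2.30 Å, and the forecast of 2.05 Å for O4-C7 came out 0.25 Å too short. For scale, we write beside them C2-C5 measuring 1.56 Å at the product end of the path and O4-C7 measuring 1.42 Å.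

Energy enters the discussion at this point: the level is B3LYP-D3(BJ)/def2-TZVP//B3LYP-D3(BJ)/def2-SVP in the gas phase and the energies are given in enthalpy, unless something else is named; a barrier is counted from the complex of the two partners. The step has a 1.4 kcal/mol barrier in enthalpy above the complex of the two partners at B3LYP-D3(BJ)/def2-TZVP//B3LYP-D3(BJ)/def2-SVP in the gas phase, and the blind forecast of 6.5 kcal/mol for the barrier in enthalpy above the complex of the two partners at B3LYP-D3(BJ)/def2-TZVP//B3LYP-D3(BJ)/def2-SVP in the gas phase came out 5.1 kcal/mol too high. We add to the board a reaction energy of -49.6 kcal/mol in enthalpy between the minima at the two ends of the path at B3LYP-D3(BJ)/def2-TZVP//B3LYP-D3(BJ)/def2-SVP in the gas phase. What does it cost the partners to take up their shapes at the saddle point? The electronic distortion energy of partner A at B3LYP-D3(BJ)/def2-SVP in the gas phase, 3.2 kcal/mol, is larger than that of partner B, 2.0 kcal/mol. Against this distortion stands an electronic interaction energy of -11.9 kcal/mol between the two distorted partners at the transition state at B3LYP-D3(BJ)/def2-SVP in the gas phase.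

One more convention goes on the board: the charges are IAO charges and the bond orders are of Wiberg's kind, in the IAO basis, at B3LYP-D3(BJ)/def2-SVP. The two forming bonds stand at a bond order of 0.19 for C2-C5 at the transition state and a bond order of 0.22 for O4-C7. The bonds of the partners stand at a bond order of 1.44 for C2-O6 and a bond order of 1.66 for C5-C7. On the same scale, C2-C5 has made 17% of its change in bond order, and O4-C7 has made 19% of its change in bond order. The two forming bonds have made 18% of their change in bond order on average. On where the saddle point sits along the path, the blind forecast that the transition state would be early holds: this is an early transition state. On the same geometries the more reliable ωB97M-V/def2-TZVP puts this step's reaction energy about 11 kcal/mol lower than B3LYP-D3(BJ)/def2-TZVP does, which would make it about -61 kcal/mol in enthalpy.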